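What does the barrier of this step come to in two kinds of calculation, `CC(C)C[c:6]1[n:3][n:4][n:5](-c2ccccc2)[n:9]1>>CC(C)C[C:6]#[N+:9][N-:5]c1ccccc1.[N:3]#[N:4]`, and what allowance does a next step of its kind need?

C6-N3 and N5-N4 are the two bonds that have to break; every atom that ends up bonded to another is already joined to it in the ring. As drawn, from left to right, this step is a loss of dinitrogen from a 2-substituted tetrazole to a nitrile imine.

The reactant `CC(C)C[c:6]1[n:3][n:4][n:5](-c2ccccc2)[n:9]1` holds a five-membered ring of one carbon and four nitrogens, running C6, N3, N4, N5, N9 and back to C6. C6, the one carbon of the ring, carries an isobutyl group through that group's methylene carbon. N5 carries a phenyl group and has N4 and N9 as its ring neighbours, which gives it three bonds as drawn. N3, N4 and N9 carry no substituent, and the drawing of the reactant shows no formal charges.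

Each of the two breaking bonds ties the pair N3 and N4 to the rest of the ring, C6-N3 at N3 and N5-N4 at N4. With both broken, the pair stands as a separate molecule, dinitrogen `N#N`, its two atoms joined by a triple bond. The remaining ring atoms form an open chain, the nitrile imine `CC(C)C[C:6]#[N+:9][N-:5]c1ccccc1`: C6 and N9 are joined by a triple bond, N9 bears a formal positive charge, and N5 bears a formal negative charge next to its phenyl group.

The geometries come from B3LYP-D3(BJ)/def2-SVP; the barriers, electronic energies in the gas phase, count from the reactant at its lowest located minimum. 38.5 kcal/mol at B3LYP-D3(BJ)/def2-SVP, 35.2 kcal/mol at B3LYP-D3(BJ)/def2-TZVP: this step's barrier moves by -3.3 kcal/mol between the two. In its class 274 steps are computed alike, median move -3.5 kcal/mol; eight of ten of those steps lie between -3.8 kcal/mol and -3.2 kcal/mol: this step lies inside that span. For a next step computed alike, put the B3LYP-D3(BJ)/def2-TZVP barrier at the B3LYP-D3(BJ)/def2-SVP barrier plus the class's median, allowance 0.3 kcal/mol: of the steps counted, eight of ten or more bear that out. This step's own barriers, 38.5 kcal/mol at B3LYP-D3(BJ)/def2-SVP and 35.2 kcal/mol at B3LYP-D3(BJ)/def2-TZVP, differ by 3.3 kcal/mol; adding the median gives 35.0 kcal/mol and leaves 0.2 kcal/mol: within the allowance. The 274 steps counted include this step.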